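`C1C[CH:9]([O:2][CH:8]=[O:7])[CH2:1]C1>>[OH:7][CH:8]=[O:2].C1C[CH:9]=[CH:1]C1`

`C[CH2:1][CH2:9][O:2][CH:8]=[O:7]>>C[CH:1]=[CH2:9].[O:2]=[CH:8][OH:7]`

The two reactions drawn here belong to one class: read from left to right, each is an ester pyrolysis (syn elimination of an acid from a carboxylic or carbonic ester).

The single change between the two structures is the group on O2: a cyclopentyl ring in the cyclopentyl member, a straight propyl chain in the propyl member. Each reactant is a formate ester, with O2 joined to the formyl carbon C8, which carries the carbonyl oxygen O7. In both members H1-O7 forms, and H1-C1 and C9-O2 break. C1-C9 rises to a double bond, O2-C8 rises to a double bond, and C8-O7 drops to a single bond. The changed group contains C9 and C1 themselves, atoms that gain or lose bonds. In the cyclopentyl member C9 and C1 are adjacent atoms of a five-membered carbon ring, closed by three methylene groups. In the propyl member C9 is the methylene end of the chain, bonded to O2, and C1 carries a methyl group. Both members give formic acid, in which O7 bears the former H1; the alkene is cyclopentene in the cyclopentyl member and propene in the propyl member.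

Two barriers that lie 1.0 kcal/mol or less apart count as too close to call; the two barriers have the same kind of zero: the reactant at its lowest located minimum; every barrier below is an electronic energy at B3LYP-D3(BJ)/def2-SVP; the geometries come from the gas phase for both media.

The barriers in the gas phase are 42.4 kcal/mol for the cyclopentyl member and 49.8 kcal/mol for the propyl member: the two lie 7.4 kcal/mol apart, and the cyclopentyl member has the lower barrier.

The cyclopentyl member's barrier stands at 41.9 kcal/mol and the propyl member's at 49.4 kcal/mol in a conductor-like polarizable continuum model of toluene; the cyclopentyl member's is the lower by 7.5 kcal/mol.

Between the gas phase and the conductor-like model of toluene the two barriers move by -0.5 kcal/mol (the cyclopentyl member) and -0.4 kcal/mol (the propyl member): the gap (the propyl member's barrier less the cyclopentyl member's) goes from +7.4 kcal/mol to +7.5 kcal/mol and so moves by 0.1 kcal/mol.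

Among 195 counted pairs that 216 reactions of the class form, barriers move by 0.4 kcal/mol in the median, gaps by 0.4 kcal/mol, each taken without its sign; in eight of ten pairs the gap moves by 0.8 kcal/mol at most; 136 of the pairs have a gap that is called in the gas phase: in the conductor-like model of toluene the order is kept in 130 of these, turned round in none and too close to call in 6; this pair is among those counted.

Where a further pair of the class comes in, the gap in the conductor-like model of toluene is usually found within 0.8 kcal/mol of the gap in the gas phase; a barrier by itself moves by 0.4 kcal/mol in the median, no further than a gap (0.4 kcal/mol); what is counted is what the change of medium does to a pair's gap, not the error of the continuum model.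

Worked on this pair: a move of 0.1 kcal/mol, within the allowance of 0.8 kcal/mol; the cyclopentyl member has the lower barrier in the gas phase and in the conductor-like model of toluene alike: the order holds.

How often such an estimate holds was counted on some computed cases of the class; for further cases it may hold less often.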